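I start with what is drawn. The reactant is `[H]/N=[C:2](\N)[CH2:5][CH2:4][CH:6]=[O:9]`. C2 is the amidine carbon: it carries an imine nitrogen, an amino group and the methylene C5. C5 is joined to a second methylene, C4. C4 is joined to C6, the aldehyde carbon, which holds H6 and the oxygen O9. So I have a chain of four carbons with an amidine at one end and a formyl group at the other.

Now the products. They are `[C-:6]#[O+:9]`, `[CH2:4]=[CH2:5]` and `[H]/N=[CH:2]\N`. One molecule becomes three. I go through the bonds one by one. C2-H6 forms. C6-H6 breaks. C5-C2 breaks. C4-C6 breaks. The two methylenes stay joined and leave as the alkene. C6 and O9 leave as carbon monoxide. C2 keeps both nitrogens and takes up H6. Five of the named atoms, C2, C5, C4, C6 and H6, make a ring at the transition state. O9 sits outside that ring.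

What would one expect from the structures alone? The forecaster reasoned that C2 is a poor acceptor for hydrogen, since the nitrogen lone pairs already feed it. It reasoned that the formyl hydrogen is not acidic, so the transfer should not be cheap. It also counted the bonds lost against the bonds won, and it expected a costly climb on that ground too. The transition state was expected to be late, closer to the separating fragments than to the compact reactant. On sequence, the forecaster argued that the arrival of H6 at C2 should force C2 to let go of C5. It expected C6-H6 to change before C4-C6, since C6 should leave as carbon monoxide only once its hydrogen has gone. The path would then pass a single transition state but run in two stages: hydrogen shift with cleavage at C2, then loss of carbon monoxide.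

Now I walk the path. I fix my conventions. On energies: unless something else is named, an energy here is an electronic energy at B3LYP-D3(BJ)/def2-SVP in the gas phase, and a barrier is counted from the minimum at the reactant end of the path. On bonding: by bond order is meant the Wiberg bond order in the IAO basis, by charge the IAO charge.

I look at the hydrogen between its two carbons, and at the two carbon-carbon bonds that must go. The computed path shows that at 25% of the stretch of the path in which the bonds change the electronic energy at B3LYP-D3(BJ)/def2-SVP in the gas phase is 69.8 kcal/mol above the minimum at the reactant end of the path, with C2-H6 at 1.62 Å (bond order 0.18), C6-H6 at 1.19 Å (0.73), C5-C2 at 2.10 Å (0.66), C4-C6 at 1.71 Å (0.81).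

Where is the top? In the calculation, the transition state comes at 37% of the stretch of the path in which the bonds change. On its position: the blind forecast that the transition state would be late does not hold: judged by how far the bond changes have come, the transition state is central.

How high is it? The summit of the path stands for a barrier in electronic energy above the minimum at the reactant end of the path at B3LYP-D3(BJ)/def2-SVP in the gas phase that comes to 81.9 kcal/mol. A single point on the same geometry yields a barrier in electronic energy above the minimum at the reactant end of the path at ωB97M-V/def2-TZVP//B3LYP-D3(BJ)/def2-SVP in the gas phase that comes to 87.5 kcal/mol. As for the height, the blind forecast of 62.0 kcal/mol for the barrier in electronic energy above the minimum at the reactant end of the path at B3LYP-D3(BJ)/def2-SVP in the gas phase came out 19.9 kcal/mol too low.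

Next question: how far has each bond come at the top? I take the hydrogen pair. C6-H6 and C2-H6 are about equally far along at the transition state. Then the bond to carbon monoxide. At the transition state, C4-C6 is less advanced than C6-H6.

Turning to the sequence along the path: the blind forecast that C6-H6 would change before C4-C6 along the path has the numbers leaning for it: they put C6-H6 ahead at the transition state, though not by enough on every measure for a firm call. The forecast that the path would run in two stages does not hold: along the path the bonds change in one stage.

Now the product end. I check whether H6 has settled on C2 and how far apart the three fragments stand. Here at 98% of the stretch of the path in which the bonds change the electronic energy at B3LYP-D3(BJ)/def2-SVP in the gas phase is 47.3 kcal/mol above the minimum at the reactant end of the path, with C2-H6 at 1.09 Å (bond order 0.86), C6-H6 at 1.93 Å (0.06), C5-C2 at 2.71 Å (0.02), C4-C6 at 2.49 Å (0.08).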